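Question: the allyl vinyl ether `C=C(C)OC/C=C/Cl` rearranges to `C=C[C@@H](Cl)CC(C)=O` through a ring of six reacting atoms that can take a boat or a chair shape; compare the two paths.

Which of the two shapes of the ring has which barrier, and in what do the two transition states differ?

Start from the labelled reaction, `C[C:1](=[CH2:8])[O:3][CH2:2]/[CH:7]=[CH:4]/Cl>>C[C:1]([CH2:8][C@H:4](Cl)[CH:7]=[CH2:2])=[O:3]`. In the reactant, O3 links the vinyl carbon C1 to the methylene carbon C2. C1 carries a methyl group and a double bond to the methylene end C8. C2 is joined to C7, and C7 has a double bond to C4, the carbon that bears the chlorine. The chain C8, C1, O3, C2, C7, C4 holds six atoms, and its two ends are C8 and C4. In the product these ends are joined: C8-C4 forms. The link in the middle of the chain is gone: O3-C2 breaks. The other four bonds of the chain shift. C1-O3 rises to a double bond, the carbonyl group of the ketone, and C2-C7 rises to a double bond, the new vinyl group. C8-C1 drops to a single bond, and C7-C4 drops to a single bond. One bond forms and one bond breaks, and C4 becomes a stereocentre.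

Both paths change these same six bonds and end at the same product. They go by the shape of the ring of six atoms at the transition state: boat for one, chair for the other. The open questions are these. How far have the two bonds come at each saddle point? How evenly do the six bonds change? How high is each barrier?

On the progress of the bonds a convention is needed: by bond order is meant the Wiberg bond order in the IAO basis, at B3LYP-D3(BJ)/def2-SVP. Take the boat path to begin with, where O3-C2 is further along than C8-C4 at the boat transition state. The evenness of the change is given as a synchronicity of 0.69 at the boat transition state. Turning to the other shape, at the chair transition state, O3-C2 is further along than C8-C4. As to where the saddle points lie along the way, the transition state is central in both paths.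

Now the energies, with their convention: unless something else is named, an energy here is an electronic energy at ωB97M-V/def2-TZVP on geometries from B3LYP-D3(BJ)/def2-SVP in the gas phase, and a barrier is counted from the reactant at its lowest located minimum. Reactant and product are shared, and the reaction energy in electronic energy between the separate, relaxed molecules of the two sides at ωB97M-V/def2-TZVP//B3LYP-D3(BJ)/def2-SVP in the gas phase on the chair path, -20.1 kcal/mol, and that on the boat path, -20.1 kcal/mol, are about the same. For the barriers from the common zero, the calculation finds that going from the chair path to the boat path raises the barrier in electronic energy above the reactant at its lowest located minimum at ωB97M-V/def2-TZVP//B3LYP-D3(BJ)/def2-SVP in the gas phase by 3.1 kcal/mol, from 33.8 kcal/mol to 36.9 kcal/mol. The verdict: the chair path is favoured over the boat path, of the paths computed.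

What sets the two transition states apart? In the progress of the bonds, the two paths are about the same in the mean share of their change in bond order that the two forming and breaking bonds have made, the share of its change in bond order that C8-C4 has made and the share of its change in bond order that O3-C2 has made, all at the transition state. In the evenness of the six changes, the synchronicity at the chair transition state, 0.76, is larger than that at the boat transition state, 0.69. Does the gap remain at the level of the geometries? There, the barrier in electronic energy above the reactant at its lowest located minimum at B3LYP-D3(BJ)/def2-SVP in the gas phase on the boat path, 30.7 kcal/mol, is higher than that on the chair path, 28.5 kcal/mol.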